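Exam question: follow the step `C1COC([C:7]#[CH:9])O1.C1CO[BH:2]O1>>C1COC([C:7](=[CH2:9])[B:2]2OCCO2)O1` along its path from the reactant end to the product end, and state where its transition state lies and how high it stands.

The bonds to make are C7-B2 and C9-H2, and the bond to break is B2-H2. The alkyne `C1COC([C:7]#[CH:9])O1` holds C7 and C9 in its triple bond. C9 is the terminal carbon and bears one hydrogen. C7 bears a five-membered ring with two oxygen atoms, joined through the ring carbon that is bonded to both of those oxygens. The borane `C1CO[BH:2]O1` has B2 in a five-membered ring of its own, bonded to two ring oxygens, and H2 is the one hydrogen on B2. The product `C1COC([C:7](=[CH2:9])[B:2]2OCCO2)O1` carries B2 on C7 and the former H2 on C9, so C9 now has two hydrogens, and C7-C9 is drawn as a double bond. Counting neighbours on the drawing, C7 goes from two to three, and so does C9. B2 has three neighbours on both sides: it trades H2 for C7. Both rings keep their atoms in the drawing.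

The step drawn here, read from left to right, is a hydroboration of an alkyne by a free monomeric borane, boron and hydrogen adding to one side over four centres.

For the numbers that come next, here the level is B3LYP-D3(BJ)/def2-SVP in the gas phase, energies are told in electronic energy and a barrier is measured from the complex of the two partners, save where something else is named. By bond order is meant the Wiberg bond order in the IAO basis, by charge the IAO charge. Along the path the bonds change in one stage. The atoms to watch are C7, B2, C9 and H2.

Where do C7, B2, C9 and H2 stand at the opening of the stretch? Once 2% of the stretch of the path in which the bonds change lies behind, the electronic energy at B3LYP-D3(BJ)/def2-SVP in the gas phase has come to 21.1 kcal/mol above the complex of the two partners; C7-B2 measures 2.38 Å (bond order 0.13), C9-H2 measures 2.29 Å (0.00), B2-H2 measures 1.20 Å (0.93).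

Where does the transition state lie? The transition state comes at 50% of the stretch of the path in which the bonds change. How high does it stand? The climb to it comes out as a 37.8 kcal/mol barrier above the complex of the two partners, in electronic energy at B3LYP-D3(BJ)/def2-SVP in the gas phase. Right beside that figure stands a 39.1 kcal/mol barrier above the complex of the two partners, in electronic energy at ωB97M-V/def2-TZVP//B3LYP-D3(BJ)/def2-SVP in the gas phase.

How far have C7-B2, C9-H2 and B2-H2 moved in bond order at the transition state? The three forming and breaking bonds have made 34% of their change in bond order at the transition state, on average: by that measure (under 40% early, over 60% late) it is early; where it lies on the way, in per cent of the stretch, is another measure.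

H2 is now the atom to follow, with B2 and C9 as its two partners. Which partner holds H2 at the next point? Once 74% of the stretch of the path in which the bonds change lies behind, the electronic energy at B3LYP-D3(BJ)/def2-SVP in the gas phase has come to 17.9 kcal/mol above the complex of the two partners; C7-B2 measures 1.57 Å (bond order 0.80), C9-H2 measures 1.17 Å (0.70), B2-H2 measures 1.55 Å (0.20).

The path goes on beyond the point at 74% of that stretch: the energy there is still 64.7 kcal/mol above the minimum at the product end of the path. The calculation gives a reaction energy of -46.8 kcal/mol between the minima at the two ends of the path, in electronic energy at B3LYP-D3(BJ)/def2-SVP in the gas phase.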